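In `C[C:8]1=[N+:4]([O-:1])CCC1.C/[CH:6]=[CH:7]/[N+](=O)[O-]>>C[C@:8]12CCC[N:4]1[O:1][C@@H:7]([N+](=O)[O-])[C@@H:6]2C` the bonds that must be made are C8-C6 and O1-C7. No bond breaks outright: C8-N4 drops to a single bond and C6-C7 drops to a single bond. The ring molecule `C[C:8]1=[N+:4]([O-:1])CCC1` has five ring atoms, among them C8 and N4, with a positive formal charge on N4 and a negative one on O1. The alkene `C/[CH:6]=[CH:7]/[N+](=O)[O-]` carries a methyl group on C6 and a nitro group on C7. In the product, C8, N4, O1, C7 and C6 make up a new five-membered ring, which shares C8-N4 with the old one.

The step drawn here, read from left to right, is a 1,3-dipolar cycloaddition of a nitrone to an alkene.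

At the transition state the reacting atoms form a ring of five atoms, and the shape is endo, with the nitro group as reference. How high does this saddle point stand? From which starting point is that height counted, and what becomes of the number at other levels?

For the figures ahead, here the level is ωB97M-V/def2-TZVP//B3LYP-D3(BJ)/def2-SVP in the gas phase, energies are told in electronic energy and a barrier is measured from the separated molecules, save where something else is named. The calculation gives a 12.7 kcal/mol barrier at ωB97M-V/def2-TZVP//B3LYP-D3(BJ)/def2-SVP in the gas phase, in electronic energy, above the separated molecules.

From where else can the count begin? The two partners also form a complex, and this minimum at the reactant end of the path is a starting point of its own. Counted from it, the same saddle point carries a 21.0 kcal/mol barrier at ωB97M-V/def2-TZVP//B3LYP-D3(BJ)/def2-SVP in the gas phase, in electronic energy, above the complex of the two partners. Counted from the complex of the two partners the barrier in electronic energy at B3LYP-D3(BJ)/def2-SVP in the gas phase is 11.5 kcal/mol higher than counted from the separated molecules. Keep basis-set superposition in mind: with a double-zeta basis, partners that sit close use each other's basis functions, so the complex and the saddle point both come out a few kcal/mol too low relative to the separated molecules.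

What does the level do to the barrier when the geometries stay as they are? With the saddle point and the minima on both sides kept as optimised at B3LYP-D3(BJ)/def2-SVP, the barrier in electronic energy above the separated molecules in the gas phase comes to 6.0 kcal/mol at B3LYP-D3(BJ)/def2-SVP, 10.1 kcal/mol at M06-2X/6-311+G(d,p), 13.7 kcal/mol at M06-2X/def2-TZVP and 12.7 kcal/mol at ωB97M-V/def2-TZVP. Two of these values can also be read as shifts against the level behind the geometries. With B3LYP-D3(BJ)/def2-SVP as the reference, M06-2X/6-311+G(d,p)//B3LYP-D3(BJ)/def2-SVP gives a barrier, counted from the separated molecules, that is 4.1 kcal/mol higher, in electronic energy in the gas phase. With B3LYP-D3(BJ)/def2-SVP as the reference, M06-2X/def2-TZVP//B3LYP-D3(BJ)/def2-SVP gives a barrier, counted from the separated molecules, that is 7.7 kcal/mol higher, in electronic energy in the gas phase.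

Where does the step lead? The step has a reaction energy of -22.0 kcal/mol at ωB97M-V/def2-TZVP//B3LYP-D3(BJ)/def2-SVP in the gas phase, in electronic energy, between the minima at the two ends of the path. The path shows a reaction energy of -14.1 kcal/mol at B3LYP-D3(BJ)/def2-SVP in the gas phase, in electronic energy, between the minima at the two ends of the path.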